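The bond to make in `CO[C:9](=[O:3])[N-:2][N+:7]#[C:1]c1ccc(F)cc1>>CO[c:9]1[o:3][c:1](-c2ccc(F)cc2)[n:7][n:2]1` is C1-O3. As drawn, from left to right, this step is a ring closure of an N-acyl nitrile imine to a 1,3,4-oxadiazole. The ring closes through the carbonyl oxygen of the alkoxycarbonyl group on nitrogen, not through that group's alkoxy oxygen.

Look at what the drawing hands us. On the left, C1 carries the fluorophenyl ring and has a triple bond to N7. N7 bears the formal plus charge and its neighbour N2 the formal minus charge. C9 is the carbonyl carbon, double-bonded to O3, with the methoxy group on its other side. The product on the right is a five-membered ring of two nitrogens, one oxygen and two carbons, with the methoxy group on one ring carbon and the fluorophenyl ring on the other. To draw that ring, C9-O3 drops to a single bond and N2-C9 rises to a double bond, while C1-N7, triple on the left, stands as a ring bond on the right.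

As someone who makes rings like this, I ask plain things of a calculation. How high is the barrier for bringing O3 onto C1? How much energy does the step give back? And how far do those two numbers differ from one level to another on the same structures?

The saddle point and the minima on both sides were optimised at B3LYP-D3(BJ)/def2-SVP, and every other level here is a single point on those geometries. The level is B3LYP-D3(BJ)/def2-SVP in the gas phase and the energies are given in electronic energy, unless something else is named; a barrier is counted from the reactant at its lowest located minimum.

On its own geometries, the step faces an 11.2 kcal/mol barrier above the reactant at its lowest located minimum, in electronic energy at B3LYP-D3(BJ)/def2-SVP in the gas phase. Across the whole step the calculation finds a reaction energy between the reactant and the product, each at its lowest located minimum, in electronic energy at B3LYP-D3(BJ)/def2-SVP in the gas phase that comes to -22.5 kcal/mol.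

Now the single points. The first one brings an 11.0 kcal/mol barrier above the reactant at its lowest located minimum, in electronic energy at B3LYP/6-31G(d)//B3LYP-D3(BJ)/def2-SVP in the gas phase. Going from B3LYP-D3(BJ)/def2-SVP to B3LYP/6-31G(d)//B3LYP-D3(BJ)/def2-SVP, in electronic energy in the gas phase, moves the barrier, counted from the reactant at its lowest located minimum, by 0.2 kcal/mol, which counts as about the same. The same single point has a reaction energy between the reactant and the product, each at its lowest located minimum, in electronic energy at B3LYP/6-31G(d)//B3LYP-D3(BJ)/def2-SVP in the gas phase that comes to -24.5 kcal/mol.

A second single point, on the same basis set, brings an 11.7 kcal/mol barrier above the reactant at its lowest located minimum, in electronic energy at M06-2X/6-31G(d)//B3LYP-D3(BJ)/def2-SVP in the gas phase. Going from B3LYP-D3(BJ)/def2-SVP to M06-2X/6-31G(d)//B3LYP-D3(BJ)/def2-SVP, in electronic energy in the gas phase, moves the barrier, counted from the reactant at its lowest located minimum, by 0.5 kcal/mol, which counts as about the same. For the whole step it has a reaction energy between the reactant and the product, each at its lowest located minimum, in electronic energy at M06-2X/6-31G(d)//B3LYP-D3(BJ)/def2-SVP in the gas phase that comes to -31.6 kcal/mol.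

Two single points remain, and they share a different basis set. One of them brings an 11.6 kcal/mol barrier above the reactant at its lowest located minimum, in electronic energy at ωB97X-D/def2-TZVP//B3LYP-D3(BJ)/def2-SVP in the gas phase. Going from B3LYP-D3(BJ)/def2-SVP to ωB97X-D/def2-TZVP//B3LYP-D3(BJ)/def2-SVP, in electronic energy in the gas phase, moves the barrier, counted from the reactant at its lowest located minimum, by 0.4 kcal/mol, which counts as about the same. Its figure for the whole step is a reaction energy between the reactant and the product, each at its lowest located minimum, in electronic energy at ωB97X-D/def2-TZVP//B3LYP-D3(BJ)/def2-SVP in the gas phase that comes to -27.7 kcal/mol.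

The other brings a 9.6 kcal/mol barrier above the reactant at its lowest located minimum, in electronic energy at ωB97M-V/def2-TZVP//B3LYP-D3(BJ)/def2-SVP in the gas phase. Going from B3LYP-D3(BJ)/def2-SVP to ωB97M-V/def2-TZVP//B3LYP-D3(BJ)/def2-SVP, in electronic energy in the gas phase, lowers the barrier, counted from the reactant at its lowest located minimum, by 1.6 kcal/mol. For the whole step it has a reaction energy between the reactant and the product, each at its lowest located minimum, in electronic energy at ωB97M-V/def2-TZVP//B3LYP-D3(BJ)/def2-SVP in the gas phase that comes to -31.2 kcal/mol.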